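Drawn as `O=C1CC[N+:9](=[CH2:5])[N-:4]1.CC[C:8]#[C:6]C>>CC[C:8]1=[C:6](C)[N:4]2C(=O)CC[N:9]2[CH2:5]1`, the reaction starts from a ring in which the carbonyl group sits directly on N4, the nitrogen with the negative formal charge. N4 is bonded to N9, the nitrogen with the positive formal charge, and N9 carries C5, a methylene end, through a double bond. Two further methylene groups link N9 to the carbonyl carbon and close the ring. On the other side stands a triple bond between C8 and C6, with an ethyl group on C8 and a methyl group on C6; neither alkyne carbon bears a hydrogen. Partner A is `[CH2:5]=[N+:9]1CCC(=O)[N-:4]1`, which bears N4, C5 and N9, and partner B is `C[C:6]#[C:8]CC`, which bears C6 and C8. The step drawn here, read from left to right, is a 1,3-dipolar cycloaddition of an azomethine imine to an alkyne.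

Which bonds have to change? Two bonds form, C5-C8 and N4-C6. C5-N9 drops to a single bond, and C8-C6 drops to a double bond. In the drawn product the old ring of five atoms shares the nitrogen-nitrogen bond with a new ring of five atoms, and the ethyl and methyl groups stay on the remaining double bond. By bond order is meant the Wiberg bond order in the IAO basis, by charge the IAO charge, at B3LYP-D3(BJ)/def2-SVP.

The forecaster reasoned that an alkyne with only alkyl groups would respond mainly to the empty orbital of partner A. That orbital was thought to be concentrated on C5. The forecaster judged that the carbonyl group next to N4 would make N4 a slower nucleophile toward a weakly polarised alkyne. It concluded that C5-C8 would be further along than N4-C6 at the transition state. It expected a definite distance for each forming bond, with N4-C6 the longer of the two. The forecaster also reasoned that an alkyne without a withdrawing group would react with some difficulty. It assumed that bending the alkyne and losing the conjugation of partner A would cost energy, and that the forming bonds would be strong. From these costs it expected a definite barrier height above the complex of the two partners.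

Now the geometry of the saddle point. The optimised structure has C5-C8 at 2.13 Å and N4-C6 at 2.40 Å at the transition state. The forecast of 2.20 Å for C5-C8 turned out 0.07 Å too long, which counts as a hit. The forecast of 2.36 Å for N4-C6 turned out 0.04 Å too short, which counts as a hit. The path finishes with C5-C8 at 1.52 Å at the product end of the path and N4-C6 at 1.41 Å.

How far has each bond come? The transition state shows C5-C8 with a bond order of 0.36 at the transition state and N4-C6 with a bond order of 0.21. Beside them stand C5-N9 with a bond order of 1.39 and C8-C6 with a bond order of 2.43. C5-C8 stands at 36% of its change in bond order, and N4-C6 stands at 20% of its change in bond order. Along the path N4-C6 lags behind C5-C8. The blind forecast that C5-C8 would be further along than N4-C6 at the transition state has the numbers leaning in its favour: they put C5-C8 ahead, though not by enough on every measure for a firm call. The two forming bonds have made 28% of their change in bond order on average at the transition state, and the saddle point is early. The path runs in one stage.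

Which partner gives up electrons on the way to the saddle point? Partner B has given up 0.03 e of charge at the transition state, and partner A has taken up 0.03 e of charge at the transition state.

How high is the climb? Energies are given in electronic energy at M06-2X/def2-TZVP//B3LYP-D3(BJ)/def2-SVP in the gas phase and a barrier is counted from the complex of the two partners, unless something else is named. The climb comes out as a barrier of 19.4 kcal/mol in electronic energy above the complex of the two partners at M06-2X/def2-TZVP//B3LYP-D3(BJ)/def2-SVP in the gas phase. The blind forecast of 19.5 kcal/mol for the barrier in electronic energy above the complex of the two partners at M06-2X/def2-TZVP//B3LYP-D3(BJ)/def2-SVP in the gas phase turned out 0.1 kcal/mol too high, which counts as a hit. The step ends with a -44.8 kcal/mol reaction energy in electronic energy between the minima at the two ends of the path at M06-2X/def2-TZVP//B3LYP-D3(BJ)/def2-SVP in the gas phase.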